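`[H]/N=[C:7]1/C(C)O[CH:9]([CH3:4])[O:1]1`

Student: How does the methyl group C4 get from C9 across to C7 in this ring, and what does the move cost?

Tutor: Begin with the groups as drawn. C9 carries a hydrogen and the methyl group C4, and it sits between two ring oxygens, O1 and an unlabelled one. C7 carries the imine nitrogen outside the ring, and it is bonded to O1 and to a ring carbon with a second methyl group. The ring holds five atoms. The reaction is `[H]/N=[C:7]1/C(C)O[CH:9]([CH3:4])[O:1]1>>[H]/N=[C:7](/C(C)O[CH:9]=[O:1])[CH3:4]`.

On the right, C7 holds the imine nitrogen and the methyl group C4, while C9 has one hydrogen, a double bond to O1 and a single bond to the unlabelled oxygen. So C4-C7 forms, C9-C4 breaks, C7-O1 breaks, and C9-O1 rises to a double bond. Both C7 and C9 are bonded to O1, so the methyl group crosses that oxygen. At the transition state the reacting atoms form a ring of four atoms.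

What would one expect from these structures alone? The forecaster reasoned that a methyl group would migrate poorly in a shift like this. It would have no lone pair or pi system to hold both ends at once, so the bridge should be electron-poor. The forecaster expected the imine nitrogen and the incipient carbonyl to help only a little. The forecaster judged C7-O1 the weakest of the bonds at stake (probably wrongly, as a conjugated imidate C-O bond is normally stronger than a C-C single bond like C9-C4), and it expected C7-O1 to change before C4-C7. The methyl transfer and the carbonyl should then finish in a second phase, so the forecaster pictured a path in two stages. The forecaster concluded that the transition state would be central.

Now follow the path in the calculation. For the numbers below, energies are given in electronic energy at B3LYP-D3(BJ)/def2-SVP in the gas phase, unless something else is named, and a barrier is counted from the minimum at the reactant end of the path. Likewise, bond orders are Wiberg bond orders in the IAO basis and charges are IAO charges.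

Take the three bonds C4-C7, C9-C4 and C7-O1 along the path. 24% into the stretch of the path in which the bonds change, the electronic energy at B3LYP-D3(BJ)/def2-SVP in the gas phase stands at 57.3 kcal/mol above the minimum at the reactant end of the path; C4-C7 is 2.37 Å long (bond order 0.03), C9-C4 is 1.70 Å long (0.91), C7-O1 is 1.74 Å long (0.70).

Do these bonds change together or one after the other? C7-O1 reaches half of its change at 39% of the stretch of the path in which the bonds change, C9-C4 reaches half of its change at 51% of that stretch, and C4-C7 reaches half of its change at 62% of that stretch. The blind forecast that C7-O1 would change before C4-C7 along the path holds: along the path C4-C7 lags behind C7-O1. On the count of stages, the forecast that the path would run in two stages does not hold: along the path the bonds change in one stage.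

Where does the transition state lie? The transition state lies at 54% of the stretch of the path in which the bonds change. At C7 and C9, 54% into the stretch of the path in which the bonds change, the electronic energy at B3LYP-D3(BJ)/def2-SVP in the gas phase stands at 95.9 kcal/mol above the minimum at the reactant end of the path; C4-C7 is 2.16 Å long (bond order 0.32), C9-C4 is 2.01 Å long (0.45), C7-O1 is 1.98 Å long (0.30). On the position of that saddle point, the blind forecast that the transition state would be central holds: judged by how far the bond changes have come at the transition state, 53% on average (under 40% early, over 60% late), the transition state is central; the per cent of the stretch says where it lies on the way, which is another measure.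

The climb comes out as a barrier of 98.7 kcal/mol in electronic energy above the minimum at the reactant end of the path at ωB97M-V/def2-TZVP//B3LYP-D3(BJ)/def2-SVP in the gas phase. Beside it stands a barrier of 95.9 kcal/mol in electronic energy above the minimum at the reactant end of the path at B3LYP-D3(BJ)/def2-SVP in the gas phase. The blind forecast of 57.0 kcal/mol for the barrier in electronic energy above the minimum at the reactant end of the path at B3LYP-D3(BJ)/def2-SVP in the gas phase lies 38.9 kcal/mol under the calculated value.

At 54% of the stretch of the path in which the bonds change the path is not yet at its end: the energy there lies 96.0 kcal/mol above the minimum at the product end of the path. The calculation gives a -0.1 kcal/mol reaction energy in electronic energy between the minima at the two ends of the path at B3LYP-D3(BJ)/def2-SVP in the gas phase.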